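I read the drawing first: `COC(=O)[C:4]1=[C:7](C(C)C)[N:6](C)[C:8](=[O:9])[C:1]1=[O:3]>>COC(=O)[C:4](/[C:7](C(C)C)=[N:6]/C)=[C:1]=[O:3].[C-:8]#[O+:9]`. The ester group sits on C4. The isopropyl group sits on C7, and the methyl group sits on N6. C8 carries O9 and C1 carries O3, and these two carbonyl carbons are bonded to each other. The reactant ring has five atoms.

Now the changes. N6-C8 breaks and C8-C1 breaks, so C8 leaves with O9. N6-C7 rises to a double bond, C1-C4 rises to a double bond, C8-O9 rises to a triple bond, and C4-C7 drops to a single bond.

As drawn, from left to right, this step is a loss of carbon monoxide from a pyrrole-2,3-dione to an imidoylketene.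

That settles the bonds. Next comes the cost. The forecaster reasoned that both cleavages would share one transition state. It expected the loss of cyclic conjugation to run ahead of the new open conjugation, and it judged that this would add to the cost. Then the balance of the two sides. The forecaster reasoned that the stability of carbon monoxide would help. It thought that two bonds would be traded for one new pi bond and a ketene. The forecaster concluded that the step would be uphill.

I need numbers now. What follows is electronic energy at ωB97M-V/def2-TZVP on geometries from B3LYP-D3(BJ)/def2-SVP in the gas phase wherever nothing else is named, with each barrier counted from the reactant at its lowest located minimum. I start with the bare climb, and the calculation finds a 46.6 kcal/mol barrier in electronic energy above the reactant at its lowest located minimum at ωB97M-V/def2-TZVP//B3LYP-D3(BJ)/def2-SVP in the gas phase. For the height, the blind forecast of 36.0 kcal/mol for the barrier in electronic energy above the reactant at its lowest located minimum at ωB97M-V/def2-TZVP//B3LYP-D3(BJ)/def2-SVP in the gas phase lies 10.6 kcal/mol under the calculated value.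

I go through the kinds of energy one at a time. Zero-point energy brings a 43.2 kcal/mol barrier in electronic energy with zero-point energy above the reactant at its lowest located minimum at ωB97M-V/def2-TZVP//B3LYP-D3(BJ)/def2-SVP in the gas phase. Enthalpy comes next, with a 44.0 kcal/mol barrier in enthalpy above the reactant at its lowest located minimum at ωB97M-V/def2-TZVP//B3LYP-D3(BJ)/def2-SVP in the gas phase.

The free energy of activation is the free-energy difference between the saddle point and the reactant, the quantity that enters the rate of the step.

I take the harmonic treatment, which gives a 42.3 kcal/mol barrier in free energy (harmonic, 1 atm) above the reactant at its lowest located minimum at ωB97M-V/def2-TZVP//B3LYP-D3(BJ)/def2-SVP in the gas phase. Next in line is a 42.5 kcal/mol barrier in free energy (low modes after Grimme, 1 atm) above the reactant at its lowest located minimum at ωB97M-V/def2-TZVP//B3LYP-D3(BJ)/def2-SVP in the gas phase. The standard state comes last: a 42.3 kcal/mol barrier in free energy (harmonic, 1 M) above the reactant at its lowest located minimum at ωB97M-V/def2-TZVP//B3LYP-D3(BJ)/def2-SVP in the gas phase and a 42.5 kcal/mol barrier in free energy (low modes after Grimme, 1 M) above the reactant at its lowest located minimum at ωB97M-V/def2-TZVP//B3LYP-D3(BJ)/def2-SVP in the gas phase.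

Now the zero of the count. I can also count from the path's own end, which gives a 46.4 kcal/mol barrier in electronic energy above the minimum at the reactant end of the path at ωB97M-V/def2-TZVP//B3LYP-D3(BJ)/def2-SVP in the gas phase.

Where does the step lead? The path ends with a reaction energy of 29.6 kcal/mol in electronic energy between the minima at the two ends of the path at ωB97M-V/def2-TZVP//B3LYP-D3(BJ)/def2-SVP in the gas phase. I also note a reaction energy of 38.2 kcal/mol in electronic energy between the minima at the two ends of the path at B3LYP-D3(BJ)/def2-SVP in the gas phase. The products give a reaction energy of 31.5 kcal/mol in electronic energy between the separate, relaxed molecules of the two sides at ωB97M-V/def2-TZVP//B3LYP-D3(BJ)/def2-SVP in the gas phase. The blind forecast of 6.0 kcal/mol for the reaction energy in electronic energy between the separate, relaxed molecules of the two sides at ωB97M-V/def2-TZVP//B3LYP-D3(BJ)/def2-SVP in the gas phase lies 25.5 kcal/mol under the calculated value.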